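The bonds to be made and broken are read from the reaction as drawn, `[H]/[N:4]=[C:5](\C)[CH2:1][C:6](C)(C(=C)C)[OH:9]>>C[C:5]([NH2:4])=[CH2:1].C=C(C)[C:6](C)=[O:9]`: N4-H9 forms, while O9-H9 and C6-C1 break. The steps classed with this one are steps that start from one molecule, taken from a public data set and computed anew; they share one pattern of bonds with it: a hydrogen-nitrogen bond forms, a carbon-carbon bond breaks, a hydrogen-oxygen bond breaks, a carbon-carbon single bond becomes a double bond, a carbon-oxygen single bond becomes a double bond and a carbon-nitrogen double bond becomes a single bond. For the class it counts which bonds change and which of them share an atom, nothing else in the molecule; no member has more than 10 non-hydrogen atoms.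

The reactant is an open-chain imine that also carries a tertiary alcohol. N4 bears one hydrogen and is doubly bonded to C5, which carries a methyl group and is joined to the methylene carbon C1. C1 links C5 to C6, the alcohol carbon, whose other substituents are a methyl group, an isopropenyl group and the hydroxyl oxygen O9. H9 is the hydroxyl hydrogen on O9. In the step, H9 passes from O9 to N4, and the loss of C6-C1 parts the chain into two molecules, one holding N4, C5 and C1, the other holding C6 and O9. At the saddle point, H9, N4, C5, C1, C6 and O9 form a ring of six atoms. On the nitrogen side, C5-N4 drops to a single bond and C5-C1 rises to a double bond. This fragment is an enamine: N4 now bears two hydrogens, the former H9 among them, and C1 is a terminal methylene carbon. On the oxygen side, C6-O9 rises to a double bond. This fragment is a ketone, with C6 as its carbonyl carbon and the isopropenyl group attached directly to that carbon.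

Electronic energies in the gas phase, barriers from the minimum at the reactant end of the path; both levels on geometries from B3LYP-D3(BJ)/def2-SVP. The barrier of this step: 23.6 kcal/mol at B3LYP-D3(BJ)/def2-SVP; 28.7 kcal/mol at ωB97M-V/def2-TZVP; the move, +5.1 kcal/mol. The class's own record, 31 steps computed alike: a median move of +5.1 kcal/mol, eight of ten from +3.4 kcal/mol to +7.3 kcal/mol: this step lies inside that span. The rule to carry over to a next step of this class computed alike: barrier at B3LYP-D3(BJ)/def2-SVP plus the class's median gives the barrier at ωB97M-V/def2-TZVP, within 2.2 kcal/mol for eight of ten or more of the steps counted. If nothing is added, this step's barrier at B3LYP-D3(BJ)/def2-SVP is 5.1 kcal/mol off the one at ωB97M-V/def2-TZVP; once the median is added the distance is 0.0 kcal/mol (the sum: 28.7 kcal/mol): within the allowance. This step is itself among the 31 steps counted.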